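On seeing `C[Si:1](C)(C)[CH2:8][C:6](c1cccc(Cl)c1)=[O:5]>>C[Si:1](C)(C)[O:5][C:6](c1cccc(Cl)c1)=[CH2:8]`, the first thought would go to the silicon atom Si1 and its new partner O5. The step drawn here, read from left to right, is a 1,3-shift of a silyl group from carbon to oxygen. On the left, Si1 carries three methyl groups and is bonded to the methylene carbon C8. C8 is bonded to the carbonyl carbon C6, which also bears O5 and a benzene ring with a chlorine meta to C6. On the right, Si1 is bonded to O5, and C6 carries C8 as a methylene end. Si1-C8 breaks and Si1-O5 forms in the same step, while C6-O5 drops to a single bond and C8-C6 rises to a double bond.

The forecaster pictured Si1, C8, C6 and O5 as a cyclic arrangement at the transition state. The forecaster reasoned that silicon would briefly hold both C8 and O5 in a pentacoordinate-like fashion. The forecaster judged this arrangement and this coordination to be the costly part of the step, and it expected them to set the barrier. The forecaster thought the silicon-oxygen bond much stronger than the silicon-carbon bond, and it expected the product to lie below the reactant. An exothermic step should place the transition state before the midpoint, but the forecaster argued that both bonds would be partly made in a cyclic arrangement. The forecaster concluded that the transition state should be central. Si1-C8 should be stretched beyond a normal silicon-carbon bond at that point, and Si1-O5 should still lie beyond a normal silicon-oxygen bond.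

The calculation locates a saddle point with a single imaginary frequency of 419i cm-1. Of the stretching of the two forming and breaking bonds in the imaginary mode, Si1-C8 makes up 70%. On the carbon side the path starts from Si1-C8 at 1.92 Å at the reactant end of the path and reaches Si1-C8 at 2.30 Å at the transition state. The forecast of 2.25 Å for Si1-C8 was 0.05 Å too short, which counts as a hit. For the bond to oxygen the end point is Si1-O5 at 1.70 Å at the product end of the path, and the optimised saddle point has Si1-O5 at 1.98 Å at the transition state. Concerning that distance, the forecast of 2.00 Å for Si1-O5 was 0.02 Å too long, which counts as a hit.

Energies come next. What follows is free energy (harmonic, 1 atm) at ωB97M-V/def2-TZVP on geometries from B3LYP-D3(BJ)/def2-SVP in the gas phase wherever nothing else is named, with each barrier counted from the minimum at the reactant end of the path. Over the whole step the calculation has a -9.4 kcal/mol reaction energy in free energy (harmonic, 1 atm) between the minima at the two ends of the path at ωB97M-V/def2-TZVP//B3LYP-D3(BJ)/def2-SVP in the gas phase. The climb comes out as a 30.2 kcal/mol barrier in free energy (harmonic, 1 atm) above the minimum at the reactant end of the path at ωB97M-V/def2-TZVP//B3LYP-D3(BJ)/def2-SVP in the gas phase. The blind forecast of 30.0 kcal/mol for the barrier in free energy (harmonic, 1 atm) above the minimum at the reactant end of the path at ωB97M-V/def2-TZVP//B3LYP-D3(BJ)/def2-SVP in the gas phase was 0.2 kcal/mol too low, which counts as a hit.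

The electrons remain to be followed, and bond orders are Wiberg bond orders in the IAO basis and charges are IAO charges, at B3LYP-D3(BJ)/def2-SVP. The charges run from Si1 with a charge of 1.12 e at the reactant end of the path to Si1 with a charge of 1.20 e at the transition state. On the oxygen they run from O5 with a charge of -0.43 e at the reactant end of the path to O5 with a charge of -0.52 e at the transition state. At the saddle point the two bonds drawn as changing appear as Si1-O5 with a bond order of 0.40 and Si1-C8 with a bond order of 0.36. The chain from C8 to O5 carries C8-C6 with a bond order of 1.37 and C6-O5 with a bond order of 1.34. Si1-O5 has covered 53% of the way to its product bond order, and Si1-C8 has covered 56% of the way to its product bond order. On average the two forming and breaking bonds stand at 54% of their change in bond order, with a synchronicity of 0.97 at the transition state. Si1-C8 and Si1-O5 are about equally far along at the transition state. The path runs in one stage. As to where the saddle point sits on the path, the blind forecast that the transition state would be central holds: the saddle point is central.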